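A: Start with what sits on the reacting atoms in `O=[c:1]1[o:3][n:4][c:2](-[c:9]2cccc(C3OCCO3)c2)[o:8]1>>O=[C:1]=[O:3].c1cc(C2OCCO2)c[c:9]([N:4]=[C:2]=[O:8])c1`. C2 carries the aryl ring through C9, and N4 and O8 flank it in the ring. C1 carries the exocyclic carbonyl oxygen between O3 and O8, and N4 is bonded directly to O3. The dioxazolone ring has five atoms.

B: And the far side of the aryl ring?

A: A dioxolane ring stands meta to C9.

B: Which bonds have to change?

A: C9-N4 forms, while C9-C2, N4-O3 and C1-O8 break. C2-O8 and O3-C1 each rise to a double bond. So the aryl group moves from carbon to nitrogen, and one ring carbon leaves as carbon dioxide.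

A: As drawn, from left to right, this step is a loss of carbon dioxide from a dioxazolone to an isocyanate (the Lossen type).

B: What would one expect from the structures alone?

A: The forecaster reasoned that N4-O3 was the weakest link in the ring. It expected the barrier to depend chiefly on that cleavage and on how well the aryl group could stabilise the electron-deficient nitrogen. It argued that coupling the migration to the loss of a very stable small molecule should keep the barrier down.

B: And the energy of the whole step?

A: The forecaster expected a strongly downhill step. It reasoned that carbon dioxide was an exceptionally stable product and that a weak nitrogen-oxygen bond was traded for strong carbon-oxygen double bonds.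

B: So how high is the climb?

A: Barriers are counted from the reactant at its lowest located minimum; unless something else is named they are given in electronic energy, in the gas phase, at ωB97M-V/def2-TZVP//B3LYP-D3(BJ)/def2-SVP. On that footing the calculation gives a barrier of 44.9 kcal/mol in electronic energy above the reactant at its lowest located minimum at ωB97M-V/def2-TZVP//B3LYP-D3(BJ)/def2-SVP in the gas phase. The blind forecast of 36.0 kcal/mol for the barrier in electronic energy above the reactant at its lowest located minimum at ωB97M-V/def2-TZVP//B3LYP-D3(BJ)/def2-SVP in the gas phase lies 8.9 kcal/mol under the calculated value.

B: Is the minimum at the reactant end of the path a separate zero?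

A: Taken from there, the count ends at a barrier of 44.8 kcal/mol in electronic energy above the minimum at the reactant end of the path at ωB97M-V/def2-TZVP//B3LYP-D3(BJ)/def2-SVP in the gas phase.

B: And with other levels on the same structures?

A: On the geometries optimised at B3LYP-D3(BJ)/def2-SVP, the saddle point's and those of the minima on both sides, the barrier in electronic energy above the reactant at its lowest located minimum in the gas phase comes to 42.0 kcal/mol at B3LYP-D3(BJ)/def2-SVP, 40.9 kcal/mol at B3LYP-D3(BJ)/6-31G(d), 47.0 kcal/mol at M06-2X/6-311+G(d,p), 43.0 kcal/mol at ωB97X-D/6-311+G(d,p) and 44.9 kcal/mol at ωB97M-V/def2-TZVP.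

B: What does each change against the level of the geometry?

A: For a change of basis within one functional, in electronic energy in the gas phase, the change from B3LYP-D3(BJ)/def2-SVP to B3LYP-D3(BJ)/6-31G(d)//B3LYP-D3(BJ)/def2-SVP lowers the barrier, counted from the reactant at its lowest located minimum, by 1.2 kcal/mol. Turning to another functional, in electronic energy in the gas phase, the change from B3LYP-D3(BJ)/def2-SVP to M06-2X/6-311+G(d,p)//B3LYP-D3(BJ)/def2-SVP raises the barrier, counted from the reactant at its lowest located minimum, by 4.9 kcal/mol. For the remaining one, in electronic energy in the gas phase, the change from B3LYP-D3(BJ)/def2-SVP to ωB97X-D/6-311+G(d,p)//B3LYP-D3(BJ)/def2-SVP moves the barrier, counted from the reactant at its lowest located minimum, by 0.9 kcal/mol, which counts as about the same.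

B: Where does the step lead?

A: The path shows a reaction energy of -40.6 kcal/mol in electronic energy between the minima at the two ends of the path at ωB97M-V/def2-TZVP//B3LYP-D3(BJ)/def2-SVP in the gas phase. The geometry's own level has a reaction energy of -45.6 kcal/mol in electronic energy between the minima at the two ends of the path at B3LYP-D3(BJ)/def2-SVP in the gas phase. The separate molecules give a reaction energy of -38.0 kcal/mol in electronic energy between the separate, relaxed molecules of the two sides at ωB97M-V/def2-TZVP//B3LYP-D3(BJ)/def2-SVP in the gas phase. The blind forecast of -62.0 kcal/mol for the reaction energy in electronic energy between the separate, relaxed molecules of the two sides at ωB97M-V/def2-TZVP//B3LYP-D3(BJ)/def2-SVP in the gas phase lies 24.0 kcal/mol under the calculated value.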